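`C[C:2]1=[C:7](N)N[CH2:4][C:1]1=[O:3]`

A: Four atoms carry the change at the saddle point: C4, C1, C2 and C7 form the ring of reacting atoms. The starting structure is `C[C:2]1=[C:7](N)N[CH2:4][C:1]1=[O:3]`, where the methylene C4 is bonded to the carbonyl carbon C1, C1 to the methyl-bearing C2, and C2 to C7, which holds the amino group.

B: And the nitrogen of the reactant's ring links C7 to C4. What happens to C4?

A: It migrates. C4-C1 breaks and C4-C7 forms, so C4, C7 and that nitrogen close a three-membered ring. C1-C2 rises to a double bond and C7-C2 drops to a single bond. The result is `C[C:2](=[C:1]=[O:3])[C@@:7]1(N)N[CH2:4]1`, with C2, C1 and O3 in a cumulated chain.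

B: A carbon shift across one side of a four-atom ring, then. How high is the saddle point, and how far does that number move when the level changes?

A: The convention comes before any energy: what follows is electronic energy at B3LYP-D3(BJ)/def2-SVP in the gas phase wherever nothing else is named, with each barrier counted from the minimum at the reactant end of the path. The stationary points were optimised at that level, and the other levels are single points on them.

B: Begin with the geometry's own level.

A: For the carbon shift the calculation gives an 81.9 kcal/mol barrier in electronic energy above the minimum at the reactant end of the path at B3LYP-D3(BJ)/def2-SVP in the gas phase. Across the step it gives a reaction energy of 55.3 kcal/mol in electronic energy between the minima at the two ends of the path at B3LYP-D3(BJ)/def2-SVP in the gas phase.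

B: Now the next level by name. What does it give?

A: There the calculation gives an 81.1 kcal/mol barrier in electronic energy above the minimum at the reactant end of the path at M06-2X/def2-TZVP//B3LYP-D3(BJ)/def2-SVP in the gas phase. As for the shift, set against B3LYP-D3(BJ)/def2-SVP, M06-2X/def2-TZVP//B3LYP-D3(BJ)/def2-SVP moves the barrier, counted from the minimum at the reactant end of the path, by 0.8 kcal/mol, which counts as about the same, both in electronic energy in the gas phase. For the step as a whole it gives a reaction energy of 48.4 kcal/mol in electronic energy between the minima at the two ends of the path at M06-2X/def2-TZVP//B3LYP-D3(BJ)/def2-SVP in the gas phase.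

B: And the third level?

A: Here the calculation gives an 81.6 kcal/mol barrier in electronic energy above the minimum at the reactant end of the path at ωB97M-V/def2-TZVP//B3LYP-D3(BJ)/def2-SVP in the gas phase, and for the whole step a reaction energy of 50.4 kcal/mol in electronic energy between the minima at the two ends of the path at ωB97M-V/def2-TZVP//B3LYP-D3(BJ)/def2-SVP in the gas phase.

B: How does that barrier stand against the geometry's own level?

A: Set against B3LYP-D3(BJ)/def2-SVP, ωB97M-V/def2-TZVP//B3LYP-D3(BJ)/def2-SVP moves the barrier, counted from the minimum at the reactant end of the path, by 0.3 kcal/mol, which counts as about the same, both in electronic energy in the gas phase.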